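The six-membered ring `C[C:6]1=[CH:1]CC[CH:9]=[CH:7]1` bears a methyl group on C6, the carbon next to C1. C6 is double-bonded to C1, and C7, its other neighbour in the diene, is double-bonded to C9. Two methylene groups link C1 to C9 around the ring. Across the triple bond of the alkyne `C[C:3]#[C:5]C=O`, C3 bears a methyl group and C5 an aldehyde group. Drawn in full, the step is `C[C:6]1=[CH:1]CC[CH:9]=[CH:7]1.C[C:3]#[C:5]C=O>>C[C:6]1=[CH:7][C@H:9]2CC[C@@H:1]1[C:5](C=O)=[C:3]2C`.

As drawn, from left to right, this step is a Diels-Alder reaction with an alkyne as the dienophile. Turning an acyl group about its bond to the alkyne carbon can give more than one saddle point, and only one of them is given here, so its barrier is not shown to be the lowest; a check of eight reactions of amide, aldehyde, trifluoromethyl ketone and diester alkynes (b3lyp-d3bj with def2-svp, up to five starts each) found two to four, the two lowest about the same in height on six, close on two.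

Reading the two sides against each other, two bonds form, C1-C5 and C9-C3. C6-C7 rises to a double bond, C1-C6 and C7-C9 drop to single bonds, and the triple bond C5-C3 becomes a double bond. The aldehyde-bearing C5 ends up bonded to C1, the neighbour of the methyl-bearing C6. How high is the barrier to this change, and how much energy does the change release?

The forecaster reasoned that the ring kept the diene locked for reaction and that no conformational penalty would be paid. It reasoned that the methyl group on C6 would add some electron richness to the diene. The aldehyde group should make the alkyne a reasonable electrophilic partner, and the methyl group on C3 should counteract this slightly. An alkyne was thought to cost more than a comparable alkene because its linear carbon framework would have to bend. From these points the forecaster inferred a value for the barrier. The forecaster reasoned that converting one pi bond of the alkyne and one of the diene into two sigma bonds should be strongly exothermic. It reasoned that the change from alkyne to alkene and the bicyclic skeleton would reduce the gain relative to an alkene partner, but it was mistaken on the first point, since turning an alkyne into an alkene releases more energy than turning an alkene into an alkane. From both sides the forecaster inferred a reaction energy.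

For the energies that come next, unless something else is named, barriers are counted from the separated molecules and given in electronic energy, in the gas phase, at ωB97M-V/def2-TZVP//B3LYP-D3(BJ)/def2-SVP. The calculation gives the step a 20.2 kcal/mol barrier in electronic energy above the separated molecules at ωB97M-V/def2-TZVP//B3LYP-D3(BJ)/def2-SVP in the gas phase. On that height, the blind forecast of 22.0 kcal/mol for the barrier in electronic energy above the separated molecules at ωB97M-V/def2-TZVP//B3LYP-D3(BJ)/def2-SVP in the gas phase came out 1.8 kcal/mol too high, which counts as a hit.

Level after level on the same structures (the saddle point and the minima on both sides, from B3LYP-D3(BJ)/def2-SVP), the barrier in electronic energy above the separated molecules in the gas phase reads 12.7 kcal/mol at B3LYP-D3(BJ)/def2-SVP, 20.0 kcal/mol at M06-2X/def2-TZVP, 10.9 kcal/mol at PBE0-D3(BJ)/def2-SVP, 18.0 kcal/mol at ωB97X-D/def2-SVP and 20.2 kcal/mol at ωB97M-V/def2-TZVP. Taken one at a time, in electronic energy in the gas phase, the change from B3LYP-D3(BJ)/def2-SVP to M06-2X/def2-TZVP//B3LYP-D3(BJ)/def2-SVP raises the barrier, counted from the separated molecules, by 7.3 kcal/mol. Next, in electronic energy in the gas phase, the change from B3LYP-D3(BJ)/def2-SVP to ωB97X-D/def2-SVP//B3LYP-D3(BJ)/def2-SVP raises the barrier, counted from the separated molecules, by 5.3 kcal/mol. In the last comparison, in electronic energy in the gas phase, the change from B3LYP-D3(BJ)/def2-SVP to PBE0-D3(BJ)/def2-SVP//B3LYP-D3(BJ)/def2-SVP lowers the barrier, counted from the separated molecules, by 1.8 kcal/mol.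

Where the step leads is the remaining question. The path ends with a reaction energy of -51.8 kcal/mol in electronic energy between the minima at the two ends of the path at ωB97M-V/def2-TZVP//B3LYP-D3(BJ)/def2-SVP in the gas phase. The optimised minima also carry a reaction energy of -50.9 kcal/mol in electronic energy between the minima at the two ends of the path at B3LYP-D3(BJ)/def2-SVP in the gas phase. The net balance stands at a reaction energy of -56.7 kcal/mol in electronic energy between the separate, relaxed molecules of the two sides at ωB97M-V/def2-TZVP//B3LYP-D3(BJ)/def2-SVP in the gas phase. The blind forecast of -40.0 kcal/mol for the reaction energy in electronic energy between the separate, relaxed molecules of the two sides at ωB97M-V/def2-TZVP//B3LYP-D3(BJ)/def2-SVP in the gas phase came out 16.7 kcal/mol too high.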